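`CC(=O)[N-:8][N+:5](C)=[CH2:3].C/[CH:2]=[CH:9]/[N+](=O)[O-]`

Notes to self on what "the barrier" of this cycloaddition means. The bonds that change: C3-C9 forms and N8-C2 forms; C3-N5 drops to a single bond and C9-C2 drops to a single bond. The partners are `CC(=O)[N-:8][N+:5](C)=[CH2:3]` and `C/[CH:2]=[CH:9]/[N+](=O)[O-]`, and they end up as `CC(=O)[N:8]1[N:5](C)[CH2:3][C@@H:9]([N+](=O)[O-])[C@@H:2]1C`. As drawn, N8 carries the formal negative charge and the acetyl group, N5 the formal positive charge and a methyl group, C3 is a methylene end. On the alkene, C9 bears the nitro group and C2 a methyl group. The product is a five-membered ring with two neighbouring nitrogens. The shape of the transition state is endo.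

Questions for one and the same saddle point: how high is it, in which kind of energy, and counted from where?

Convention before any number: barriers are counted from the separated molecules; unless something else is named they are given in electronic energy, in the gas phase, at ωB97M-V/def2-TZVP//B3LYP-D3(BJ)/def2-SVP. In that convention the calculation gives a barrier of 4.7 kcal/mol in electronic energy above the separated molecules at ωB97M-V/def2-TZVP//B3LYP-D3(BJ)/def2-SVP in the gas phase.

Now the kind of energy, one rung at a time, same zero. With the vibrational ground level included I have a barrier of 6.4 kcal/mol in electronic energy with zero-point energy above the separated molecules at ωB97M-V/def2-TZVP//B3LYP-D3(BJ)/def2-SVP in the gas phase. The enthalpy of activation is the enthalpy of the transition state minus the enthalpy of the chosen starting point, thermal terms included. Here it comes out as a barrier of 5.7 kcal/mol in enthalpy above the separated molecules at ωB97M-V/def2-TZVP//B3LYP-D3(BJ)/def2-SVP in the gas phase. The next rung is a barrier of 20.3 kcal/mol in free energy (harmonic, 1 atm) above the separated molecules at ωB97M-V/def2-TZVP//B3LYP-D3(BJ)/def2-SVP in the gas phase. How much does the treatment of the low modes matter? The computed value is then a barrier of 20.5 kcal/mol in free energy (low modes after Grimme, 1 atm) above the separated molecules at ωB97M-V/def2-TZVP//B3LYP-D3(BJ)/def2-SVP in the gas phase. What does the standard state do? With harmonic modes the result is a barrier of 18.4 kcal/mol in free energy (harmonic, 1 M) above the separated molecules at ωB97M-V/def2-TZVP//B3LYP-D3(BJ)/def2-SVP in the gas phase, and with the other treatment of the low modes it is a barrier of 18.6 kcal/mol in free energy (low modes after Grimme, 1 M) above the separated molecules at ωB97M-V/def2-TZVP//B3LYP-D3(BJ)/def2-SVP in the gas phase.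

Now the starting point of the count. What does the same saddle point look like from the other zero? The optimised structures yield a barrier of 8.9 kcal/mol in electronic energy above the complex of the two partners at ωB97M-V/def2-TZVP//B3LYP-D3(BJ)/def2-SVP in the gas phase. In free energy the same zero has a barrier of 12.7 kcal/mol in free energy (harmonic, 1 M) above the complex of the two partners at ωB97M-V/def2-TZVP//B3LYP-D3(BJ)/def2-SVP in the gas phase. How far apart do the two zeros lie at the level of the geometry? There, counted from the complex of the two partners the barrier in electronic energy at B3LYP-D3(BJ)/def2-SVP in the gas phase is 7.0 kcal/mol higher than counted from the separated molecules. The depth of the complex is no sharp number here: in a double-zeta basis close partners borrow each other's basis functions, and that lowers both the complex and the transition state by a few kcal/mol against the separated molecules.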